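Begin with the groups that sit on and next to the labelled atoms in this reaction: `CC(=O)Oc1ccc([C:8]#[N+:3][S-:1])cc1.Cl[C:7]#[CH:6]>>CC(=O)Oc1ccc(-[c:8]2[n:3][s:1][c:7](Cl)[cH:6]2)cc1`. What does C8 carry? A benzene ring, and at the para position of that ring stands an acetoxy group, an ester joined to the ring through oxygen. C8 is triply bonded to N3, which bears a formal positive charge. N3 is joined to S1, which bears a formal negative charge and carries no other group. The partner is chloroacetylene, a two-carbon molecule with a triple bond between C6 and C7. And what sits on those two carbons? C7 bears the chlorine atom, and C6 bears a hydrogen. The step drawn here, read from left to right, is a 1,3-dipolar cycloaddition of a nitrile sulfide to an alkyne.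

Which bonds change, then? Two bonds form, and each joins one end of the nitrile sulfide to one end of the alkyne. C8-C6 is a new carbon-carbon bond, between the carbon that holds the benzene ring and the carbon that holds the hydrogen. S1-C7 is the other new bond, and it ties the sulfur to the carbon that holds the chlorine. What of the two triple bonds? C8-N3 and C6-C7 are each drawn triple on the left and as ring bonds on the right. You will find no bond marked as breaking, and the acetoxy group stays on the benzene ring as drawn. What is new in the product is a five-membered ring of three carbons, a nitrogen and a sulfur, with the nitrogen and the sulfur as neighbours, and the formal charges are gone.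

Electronic energies in the gas phase, barriers from the separated molecules; both levels on geometries from B3LYP-D3(BJ)/def2-SVP. Between M06-2X/def2-TZVP and ωB97M-V/def2-TZVP this step's barrier moves by -1.8 kcal/mol: from 14.1 kcal/mol to 12.3 kcal/mol. Eight of ten of the 298 steps of its class computed alike show a move between -2.5 kcal/mol and -1.2 kcal/mol, with a median of -1.8 kcal/mol: this step lies inside that span. Add the class's median to a barrier at M06-2X/def2-TZVP: in eight of ten or more of these steps the sum lay within 0.7 kcal/mol of the barrier at ωB97M-V/def2-TZVP; on a next step of the class allow for as much. Held against this step: the sum, 12.3 kcal/mol, lies 0.0 kcal/mol from the barrier at ωB97M-V/def2-TZVP, 12.3 kcal/mol: inside the allowance.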